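`O=[C:1]=[CH:9]C(F)(F)F.CC(C)(C)OC[CH:4]=[O:5]>>CC(C)(C)OC[C@@H:4]1[C@H:9](C(F)(F)F)[C:1](=O)[O:5]1`

`O=[C:1]=[CH:9]C(F)(F)F.COC(=O)OC[CH:4]=[O:5]>>COC(=O)OC[C@@H:4]1[C@H:9](C(F)(F)F)[C:1](=O)[O:5]1`

The pair shown is made of two reactions of a single class: from left to right as drawn, a [2+2] cycloaddition of a ketene with a carbonyl compound to a beta-lactone each time.

Swap one group and you have the other reaction: the tert-butoxy member carries a tert-butoxy group on its aldehyde, and the methoxycarbonyloxy member carries a methoxycarbonyloxy group at that same position. On the left-hand side of each reaction stand two molecules. One is the same ketene in both members, with a trifluoromethyl group on C9; C9 is double-bonded to C1, and C1 is double-bonded to its own oxygen. The other is an aldehyde, with C4 double-bonded to O5 and joined to a methylene carbon. That methylene carbon bears the varied group through the group's oxygen atom. On the right-hand side of each reaction stands one molecule with a four-membered ring. The ring atoms are C1, C9, C4 and O5. Two bonds are new there: C9-C4 forms, and C1-O5 forms. C9-C1 drops to a single bond, and C4-O5 drops to a single bond. The varied group sits on none of the atoms whose bonds change. On the left-hand side the methylene carbon stands between the group and C4, the aldehyde carbon. On the right-hand side that methylene carbon stands between the group and C4, now a ring carbon, and the group lies outside the ring.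

A difference of 1.0 kcal/mol or less is too close to call; above that, the lower reaction energy is the more negative or less positive one; the reaction energies compared are electronic ones, from the single level B3LYP-D3(BJ)/def2-SVP; right-hand side less left-hand side, taken between the separate, relaxed molecules of the two sides: that is either member's reaction energy; structures are not part of the comparison: reactants and products are the gas-phase ones in both media.

The reaction energies in the gas phase are -34.6 kcal/mol (the tert-butoxy member) and -32.4 kcal/mol (the methoxycarbonyloxy member); the two differ by 2.2 kcal/mol, with the tert-butoxy member the lower.

The tert-butoxy member's reaction energy in a conductor-like polarizable continuum model of acetonitrile amounts to -34.1 kcal/mol, the methoxycarbonyloxy member's to -31.3 kcal/mol: a difference of 2.8 kcal/mol, and the tert-butoxy member lies lower.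

Run the methoxycarbonyloxy member's reaction forwards and the tert-butoxy member's backwards, on paper: the energy of that exchange is the methoxycarbonyloxy member's reaction energy less the tert-butoxy member's.

Between the gas phase and the conductor-like model of acetonitrile the shifts in reaction energy are +0.5 kcal/mol for the tert-butoxy member, +1.1 kcal/mol for the methoxycarbonyloxy member; that takes the difference from +2.2 kcal/mol to +2.8 kcal/mol: a change of 0.6 kcal/mol.

From 357 reactions of this class 461 pairs were formed and counted: the median shift of a reaction energy is 0.5 kcal/mol in size, the median change of a difference 0.3 kcal/mol; eight in ten differences change by 0.8 kcal/mol or less; for the 393 pairs that can be ranked in the gas phase, the ranking in the conductor-like model of acetonitrile is the same in 383, reversed in none and too close to call in 10; this pair is part of that count.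

If the pair is a new one of this class, no correction is applied: the difference in the gas phase is taken over in the conductor-like model of acetonitrile, and eight times out of ten that misses by 0.8 kcal/mol or less; of the 393 ranked pairs the ranking survives in 383; for a single reaction energy the median shift is 0.5 kcal/mol, above the difference's 0.3 kcal/mol yet under two times that; whether the continuum model is right in itself, these counts do not say.

Held against that rule, this pair's difference changes by 0.6 kcal/mol, within the rule's 0.8 kcal/mol; in the gas phase as in the conductor-like model of acetonitrile, the lower reaction energy belongs to the tert-butoxy member.

How often such an estimate holds was counted on some computed cases of the class; for further cases it may hold less often.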